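How high is the barrier when these two molecules react, and what does the transition state look like?

Let us begin with what the forecaster could see, and what it could not. It had the structures and the bonds that change, and it had no number from the calculation. The reaction as drawn is `CC[C:4](C)=[N+:5]=[N-:7].c1cc(C[C:8]#[CH:9])co1>>CC[C@@:4]1(C)[N:5]=[N:7][CH:9]=[C:8]1Cc1ccoc1`. The step drawn here, read from left to right, is a 1,3-dipolar cycloaddition of a diazo compound to an alkyne. Partner A is `CC[C:4](C)=[N+:5]=[N-:7]`, which bears C4, N5 and N7, and partner B is `[CH:9]#[C:8]Cc1ccoc1`, which bears C8 and C9. Now read the drawing atom by atom. C4 carries a methyl and an ethyl group, and it is joined to N5. C8 carries a methylene link to the furan ring, and C9 carries a hydrogen. C4-C8 and N7-C9 form, and a ring of five atoms closes, made up of C4, N5, N7, C9 and C8.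

From there the forecaster went to the barrier. It reasoned that the two alkyl groups on C4 should lift the highest filled orbital of partner A. The forecaster expected that lift to bring the barrier down. The new quaternary centre at C4 and the loss of alkyne linearity should push it back up.

The forecaster then turned to the two forming bonds. It reasoned that C4 should be the more nucleophilic end, and that this should help C4-C8. The forecaster also reasoned that the groups on C4 and C8 should push that distance out. The two lengths should then be close, with C4-C8 slightly longer than N7-C9.

The forecaster expected an early transition state because the step should release a great deal of energy. Both forming bonds should still be long at that point, and the alkyne should only be starting to bend.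

Now we can turn to the calculation. The saddle point carries a single imaginary frequency of 442i cm-1, and the path runs in one stage. Look first at the two forming bonds. The optimised structure has C4-C8 measuring 2.32 Å at the transition state. The forecast of 2.32 Å for C4-C8 turned out exactly right, which counts as a hit. At the nitrogen end it has N7-C9 measuring 2.29 Å. The forecast of 2.24 Å for N7-C9 turned out 0.05 Å too short, which counts as a hit. For comparison, the ring of the product has C4-C8 measuring 1.51 Å at the product end of the path and N7-C9 measuring 1.43 Å.

Lengths are one measure, and bond orders are another. One convention comes in here: charges are IAO charges and bond orders are Wiberg bond orders in the IAO basis, at B3LYP-D3(BJ)/def2-SVP. The bond order of C4-C8 at the transition state, 0.27, and that of N7-C9, 0.26, are about the same. Inside the partners, the saddle point has C4-N5 with a bond order of 1.29 at the transition state, C8-C9 with a bond order of 2.57 and N5-N7 with a bond order of 2.27. How far have the new bonds come? C4-C8 has covered 27% of the way to its product bond order, and N7-C9 has covered 23% of the way to its product bond order. The two forming bonds have made 25% of their change in bond order on average. The blind forecast that the transition state would be early holds: this is an early transition state.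

Next come the charges. On partner A, the path starts with C4 with a charge of -0.07 e at the reactant end of the path and arrives at C4 with a charge of 0.02 e at the transition state. The terminal nitrogen of that partner starts with N7 with a charge of -0.19 e at the reactant end of the path and arrives at N7 with a charge of -0.11 e at the transition state. Between the two molecules, partner A has given up 0.12 e of charge at the transition state, and partner B has taken up 0.12 e of charge at the transition state. What about the frontier orbitals? Partner A has the HOMO of partner A at -5.3 eV at B3LYP-D3(BJ)/def2-SVP and the LUMO of partner A at -1.0 eV at B3LYP-D3(BJ)/def2-SVP. Partner B has the HOMO of partner B at -6.4 eV at B3LYP-D3(BJ)/def2-SVP and the LUMO of partner B at 0.1 eV at B3LYP-D3(BJ)/def2-SVP. Across the two pairings, the gap from the HOMO of partner A to the LUMO of partner B at B3LYP-D3(BJ)/def2-SVP, 5.5 eV, and the gap from the HOMO of partner B to the LUMO of partner A at B3LYP-D3(BJ)/def2-SVP, 5.3 eV, are about the same.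

That brings us to energies, and they need a convention of their own: unless something else is named, barriers are counted from the complex of the two partners and given in electronic energy, in the gas phase, at M06-2X/def2-TZVP//B3LYP-D3(BJ)/def2-SVP. Reaching the saddle point costs each partner something, and the electronic distortion energy of partner A at B3LYP-D3(BJ)/def2-SVP in the gas phase, 15.1 kcal/mol, is larger than that of partner B, 10.6 kcal/mol. Against that cost stands an electronic interaction energy of -17.6 kcal/mol between the two distorted partners at the transition state at B3LYP-D3(BJ)/def2-SVP in the gas phase. The step as a whole comes with a reaction energy of -49.7 kcal/mol at M06-2X/def2-TZVP//B3LYP-D3(BJ)/def2-SVP in the gas phase, in electronic energy, between the minima at the two ends of the path.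

Now for the height you asked about. On the geometries optimised at B3LYP-D3(BJ)/def2-SVP, the saddle point's and those of the minima on both sides, the barrier in electronic energy above the complex of the two partners in the gas phase comes to 16.2 kcal/mol at B3LYP-D3(BJ)/def2-SVP, 15.3 kcal/mol at PBE0-D3(BJ)/def2-SVP, 15.9 kcal/mol at PBE0-D3(BJ)/def2-TZVP, 18.0 kcal/mol at ωB97M-V/def2-TZVP and 19.8 kcal/mol at M06-2X/def2-TZVP. The blind forecast of 16.5 kcal/mol for the barrier in electronic energy above the complex of the two partners at M06-2X/def2-TZVP//B3LYP-D3(BJ)/def2-SVP in the gas phase turned out 3.3 kcal/mol too low.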